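`CC(=O)[N:9]=[S@:5](c1ccoc1)[CH2:2][C:8](C)=[CH2:4]`

Let us start with the groups as the board shows them. Sulfur S5 carries a furan ring, and N9, double-bonded to that sulfur, carries an acetyl group. The allyl arm is tied to sulfur through C2. Its middle carbon, C8, carries a methyl group, and its far end, C4, is a methylene end. We write the whole step out: `CC(=O)[N:9]=[S@:5](c1ccoc1)[CH2:2][C:8](C)=[CH2:4]>>CC(=O)[N:9]([CH2:4][C:8](C)=[CH2:2])[S:5]c1ccoc1`. As drawn, from left to right, this step is a [2,3] rearrangement of an allyl sulfilimine to an N-allyl sulfenamide. Reading across the arrow, C2-S5 breaks, C4-N9 forms, C8-C2 rises to a double bond, and C4-C8 and S5-N9 each drop to a single bond.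

What should that cost, going by the structures alone? The forecaster reasoned that the acetyl group would delocalize the nitrogen lone pair and make N9 a less eager partner for C4. The forecaster argued that this would raise the barrier a little. The methyl group on C8 should have only a small effect on the barrier, since it sits at neither a forming nor a breaking bond. The forecaster reasoned that the step would run clearly downhill because a weak carbon-sulfur bond and a polarized sulfur-nitrogen double bond would be traded for a strong carbon-nitrogen bond.

Now we go to the calculation. What follows is electronic energy at ωB97M-V/def2-TZVP on geometries from B3LYP-D3(BJ)/def2-SVP in the gas phase, with each barrier counted from the reactant at its lowest located minimum, wherever nothing else is named. For this saddle point, the calculation finds a barrier of 26.7 kcal/mol at ωB97M-V/def2-TZVP//B3LYP-D3(BJ)/def2-SVP in the gas phase, in electronic energy, above the reactant at its lowest located minimum. The blind forecast of 22.0 kcal/mol for the barrier in electronic energy above the reactant at its lowest located minimum at ωB97M-V/def2-TZVP//B3LYP-D3(BJ)/def2-SVP in the gas phase lies 4.7 kcal/mol under the calculated value.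

Next we keep the structures on the board and change only the method. Level after level on the same structures (the saddle point and the minima on both sides, from B3LYP-D3(BJ)/def2-SVP), the barrier in electronic energy above the reactant at its lowest located minimum in the gas phase reads 16.3 kcal/mol at B3LYP-D3(BJ)/def2-SVP, 22.9 kcal/mol at M06-2X/6-31G(d), 23.2 kcal/mol at PBE0-D3(BJ)/def2-TZVP, 22.0 kcal/mol at ωB97X-D/def2-SVP and 26.7 kcal/mol at ωB97M-V/def2-TZVP. Let us take the comparisons one at a time. Going from B3LYP-D3(BJ)/def2-SVP to M06-2X/6-31G(d)//B3LYP-D3(BJ)/def2-SVP, in electronic energy in the gas phase, raises the barrier, counted from the reactant at its lowest located minimum, by 6.6 kcal/mol. Likewise, going from B3LYP-D3(BJ)/def2-SVP to PBE0-D3(BJ)/def2-TZVP//B3LYP-D3(BJ)/def2-SVP, in electronic energy in the gas phase, raises the barrier, counted from the reactant at its lowest located minimum, by 6.9 kcal/mol. In the same way, going from B3LYP-D3(BJ)/def2-SVP to ωB97X-D/def2-SVP//B3LYP-D3(BJ)/def2-SVP, in electronic energy in the gas phase, raises the barrier, counted from the reactant at its lowest located minimum, by 5.7 kcal/mol.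

Where does the step lead us?

We read a -30.3 kcal/mol reaction energy at B3LYP-D3(BJ)/def2-SVP in the gas phase, in electronic energy, between the minima at the two ends of the path. The path closes with a -22.3 kcal/mol reaction energy at ωB97M-V/def2-TZVP//B3LYP-D3(BJ)/def2-SVP in the gas phase, in electronic energy, between the minima at the two ends of the path. The step shows a -23.6 kcal/mol reaction energy at ωB97M-V/def2-TZVP//B3LYP-D3(BJ)/def2-SVP in the gas phase, in electronic energy, between the reactant and the product, each at its lowest located minimum. The blind forecast of -20.0 kcal/mol for the reaction energy in electronic energy between the reactant and the product, each at its lowest located minimum at ωB97M-V/def2-TZVP//B3LYP-D3(BJ)/def2-SVP in the gas phase lies 3.6 kcal/mol over the calculated value.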